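Exam question: for the step `C/[N:1]=[C:4](\C1CC1)[CH-:7][N+:5]#[C:6]c1ccc(Br)cc1>>C[n:1]1[c:4](C2CC2)[cH:7][n:5][c:6]1-c1ccc(Br)cc1`, which bonds change, what does the transition state look like, and how high is the barrier?

As drawn, N1 carries a methyl group and is double-bonded to C4. C4 carries a cyclopropyl ring and is joined to C7, which bears one hydrogen and the formal negative charge. C7 is bonded to N5, which bears the formal positive charge, and N5 is triple-bonded to C6, which carries a para-bromophenyl group. As drawn, from left to right, this step is a ring closure of a C-imidoyl nitrile ylide to an imidazole.

Joining C6 to N1 closes a five-membered ring of N1, C4, C7, N5 and C6. The one new bond is C6-N1, and nothing breaks. The three ring bonds C7-C4, C6-N5 and C4-N1 are drawn differently on the two sides of the arrow. Three questions stand open. How long is C6-N1 at the saddle point? How far have the ring bonds moved by then? What happens to the charges at the two ends of the new bond?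

The charges are IAO charges and the bond orders are of Wiberg's kind, in the IAO basis, at B3LYP-D3(BJ)/def2-SVP. The saddle point, with a single imaginary frequency of 79i cm-1, shows a C6-N1 distance of 2.73 Å at the transition state and C6-N1 with a bond order of 0.12. C6-N1 has covered 5% of the way to its product bond order. Around the ring, the optimised structure has C7-C4 with a bond order of 1.15, C6-N5 with a bond order of 2.20 and C4-N1 with a bond order of 1.69. This is an early transition state.

Now the two ends of the new bond. The path starts with C6 with a charge of 0.02 e at the reactant end of the path and N1 with a charge of -0.34 e. The saddle point carries C6 with a charge of 0.17 e at the transition state and N1 with a charge of -0.36 e.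

How high is the climb to this point? Unless the sentence names something else, read every energy as electronic energy at ωB97M-V/def2-TZVP on geometries from B3LYP-D3(BJ)/def2-SVP in the gas phase and every barrier as measured from the reactant at its lowest located minimum. With the saddle point and the minima on both sides kept as optimised at B3LYP-D3(BJ)/def2-SVP, the barrier in electronic energy above the reactant at its lowest located minimum in the gas phase comes to 1.6 kcal/mol at B3LYP-D3(BJ)/def2-SVP, 1.9 kcal/mol at B3LYP-D3(BJ)/def2-TZVP, 1.4 kcal/mol at PBE0-D3(BJ)/def2-TZVP, 2.7 kcal/mol at ωB97X-D/def2-TZVP and 2.9 kcal/mol at ωB97M-V/def2-TZVP. And in a continuum medium? The barrier, counted from the reactant at its lowest located minimum, moves by 1.0 kcal/mol on the way from the gas phase into the SMD (solvation model based on density) continuum model of acetonitrile, at B3LYP-D3(BJ)/def2-SVP, in electronic energy: the two values count as about the same. The step ends with a -68.6 kcal/mol reaction energy in electronic energy between the reactant and the product, each at its lowest located minimum at ωB97M-V/def2-TZVP//B3LYP-D3(BJ)/def2-SVP in the gas phase.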